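`C=C[N:8]=[N+:9]=[N-:3].CCO[C:2]1=[CH:5]CCC1`

N8-C2 and N3-C5 are the two bonds that have to be made in `C=C[N:8]=[N+:9]=[N-:3].CCO[C:2]1=[CH:5]CCC1>>C=C[N:8]1[N:9]=[N:3][C@@H:5]2CCC[C@:2]12OCC`. On the drawn structures, C2-C5 drops to a single bond and N8-N9 drops to a single bond. N8 is the azide nitrogen that carries the vinyl group, N3 is the terminal nitrogen, and N9 stands between them. C2 carries the ethoxy group, and C5 is its doubly bonded neighbour in a ring of five carbon atoms. N3 bonds to C5, the ring carbon that bears a hydrogen, and N8 bonds to C2, the carbon that bears the ethoxy group. N8, N9, N3, C5 and C2 make up the new ring of five atoms in `C=C[N:8]1[N:9]=[N:3][C@@H:5]2CCC[C@@:2]21OCC`. The ethoxy group stays on C2 in that structure, and the vinyl group stays on N8. As drawn, from left to right, this step is a 1,3-dipolar cycloaddition of an azide to an alkene.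

Drawings alone leave two things open: where the transition state lies, and whether the new bonds change together or one after the other. Two conventions come with the numbers. Unless the sentence names something else, read every energy as electronic energy at B3LYP-D3(BJ)/def2-SVP in the gas phase and every barrier as measured from the complex of the two partners. Bond orders are Wiberg bond orders in the IAO basis.

How far apart do N3 and C5 stand on the climb, and N8 and C2? 26% into the stretch of the path in which the bonds change, the electronic energy at B3LYP-D3(BJ)/def2-SVP in the gas phase stands at 16.2 kcal/mol above the complex of the two partners; N8-C2 is 2.40 Å long (bond order 0.15), N3-C5 is 2.18 Å long (0.29). Where, on that stretch, does the transition state lie? 34% of the stretch of the path in which the bonds change lies before the transition state. Early or late, then, and by what measure? Early or late is judged here by the bond orders: on average the two forming bonds have come 32% of their way at the transition state (early under 40%, late over 60%), which makes it early; the place on the way, in per cent of the stretch, is a second measure.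

How high is that saddle point? The climb comes out as a barrier that comes to 16.7 kcal/mol above the complex of the two partners, in electronic energy at B3LYP-D3(BJ)/def2-SVP in the gas phase. Beside it stands a barrier that comes to 22.6 kcal/mol above the complex of the two partners, in electronic energy at ωB97M-V/def2-TZVP//B3LYP-D3(BJ)/def2-SVP in the gas phase.

Which of the two new bonds has come further there? At the transition state, N8-C2 is less advanced than N3-C5. Do N3-C5 and N8-C2 change together or one after the other? Along the path N3-C5 changes before N8-C2. The sceptic wants N3-C5 and N8-C2 pinned to a place on the path. At what point of the stretch is each of them midway through its change? N3-C5 has made half of its change by 40% of the stretch of the path in which the bonds change, and N8-C2 has made half of its change by 63% of that stretch. The path has a single stage.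

Beyond the saddle point, what do N3-C5 and N8-C2 measure, and what does the energy say? 49% into the stretch of the path in which the bonds change, the electronic energy at B3LYP-D3(BJ)/def2-SVP in the gas phase stands at 13.9 kcal/mol above the complex of the two partners; N8-C2 is 2.21 Å long (bond order 0.33), N3-C5 is 1.85 Å long (0.64). The point at 49% of that stretch is not the path's end: its energy stands 39.9 kcal/mol above the minimum at the product end of the path. The calculation finds a -26.0 kcal/mol reaction energy between the minima at the two ends of the path, in electronic energy at B3LYP-D3(BJ)/def2-SVP in the gas phase.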